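Which groups sit at the reacting atoms? In `C[N+:3](=[CH2:8])[CH-:2]/[CH:5]=[CH:1]/C>>C[N:3]1[CH2:8][C@@H:1](C)[CH:5]=[CH:2]1` you find a methyl group on N3 and a second methyl group on C1, while C8 is a methylene end. The step drawn here, read from left to right, is a 1,5-electrocyclisation of a C-vinyl azomethine ylide. What is the molecule on the left? It is an open chain with two formal charges: N3 is positive and carries a double bond to C8, and C2, bonded to N3, is negative and bears one hydrogen. C2 is bonded to C5, and C5 is double-bonded to C1. And on the right? You see a neutral five-membered ring of N3, C8, C1, C5 and C2. Which bond is new? C8-C1 forms and closes that ring. Which bonds are gone? No pair of atoms comes apart, yet N3-C8 drops to a single bond and C5-C1 drops to a single bond, while C2-C5 rises to a double bond. C1 now bears a hydrogen, its methyl group, C8 and C5, and the drawing marks it as a stereocentre.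

The comparison is of electronic energies in the gas phase; the geometries come from B3LYP-D3(BJ)/def2-SVP and stay the same at both levels; by reaction energy is meant the difference between the reactant and the product, each at its lowest located minimum. From B3LYP-D3(BJ)/def2-SVP to B3LYP-D3(BJ)/def2-TZVP this step's reaction energy goes from -36.0 kcal/mol to -33.5 kcal/mol: a shift of +2.5 kcal/mol. For this class (169 counted steps), the shift has a median of +2.8 kcal/mol, eight of ten from +2.3 kcal/mol to +3.8 kcal/mol; among those counted, this step lies inside that span. As to a further step of the class, the reaction energy at B3LYP-D3(BJ)/def2-TZVP is estimated as the one at B3LYP-D3(BJ)/def2-SVP plus 2.8 kcal/mol; 1.0 kcal/mol is the margin, as far as that span reaches from the median; it is the shift's spread that the margin measures: how near either level comes to the true value is another matter. For this step the rule yields -36.0 kcal/mol plus 2.8 kcal/mol, that is -33.2 kcal/mol; the calculation at B3LYP-D3(BJ)/def2-TZVP has -33.5 kcal/mol; the two values lie 0.3 kcal/mol apart, inside the margin; if the 2.8 kcal/mol is left out, the gap comes to 2.5 kcal/mol. With the geometries unchanged, a better level, ωB97M-V/def2-TZVP, gives this step a reaction energy of -44.4 kcal/mol.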